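The difluoromethyl member is `C[S:3][O:4][C:1](C)(C)[C:8]#[C:6]C(F)F` and the pentafluorophenyl member is `C[S:3][O:4][C:1](C)(C)[C:8]#[C:6]c1c(F)c(F)c(F)c(F)c1F`. In each, S3 carries a methyl group and is bonded to O4, O4 is bonded to C1, and C1 carries two methyl groups and is bonded to C8 of the triple bond C8-C6. The two differ in one group alone, and that group stands on C6.

What happens to these atoms? The labelled reaction of the difluoromethyl member is `C[S:3][O:4][C:1](C)(C)[C:8]#[C:6]C(F)F>>C[S@@:3](=[O:4])[C:6](C(F)F)=[C:8]=[C:1](C)C`. C6-S3 forms and C1-O4 breaks, and at the transition state the reacting atoms form a ring of five atoms. C8-C1 rises to a double bond, O4-S3 rises to a double bond, and C8-C6 drops from a triple to a double bond. The pentafluorophenyl member does the same with its ring on C6. The varied group thus sits on an atom that gains a bond.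

What should such a group do there? The forecaster reasoned that C6 would pick up some negative charge as the sulfur lone pair began to bond to it. The forecaster argued that the pentafluorophenyl ring would stay conjugated with C6 and would take that density up into its pi system. It reasoned that a difluoromethyl group would help through induction but would offer no pi system to spread charge into. The forecaster expected the pentafluorophenyl member to have the lower barrier, and it guessed a definite gap between the two.

For the barriers, unless something else is named, an energy here is an electronic energy at ωB97M-V/def2-TZVP on geometries from B3LYP-D3(BJ)/def2-SVP in the gas phase and a barrier is counted from the minimum at the reactant end of the path. The blind forecast that the pentafluorophenyl member would have the lower barrier does not hold: the barrier in electronic energy above the minimum at the reactant end of the path at ωB97M-V/def2-TZVP//B3LYP-D3(BJ)/def2-SVP in the gas phase for the difluoromethyl member, 15.1 kcal/mol, is lower than that for the pentafluorophenyl member, 23.1 kcal/mol. As for the size of the gap, the blind forecast of 2.0 kcal/mol for the gap by which the pentafluorophenyl member would lie below the other, both barriers taken in electronic energy above the minimum at the reactant end of the path at ωB97M-V/def2-TZVP//B3LYP-D3(BJ)/def2-SVP in the gas phase, came out 10.0 kcal/mol too large. In the calculation, the barrier in electronic energy above the minimum at the reactant end of the path at ωB97M-V/def2-TZVP//B3LYP-D3(BJ)/def2-SVP in the gas phase of the difluoromethyl member lies 8.0 kcal/mol below that of the pentafluorophenyl member.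

What do the two transition states look like at C6? The varied group stands on that atom. The bond to ask about next is C6-S3. C6-S3 at the transition state of the difluoromethyl member, 2.19 Å, is shorter than that bond at the transition state of the pentafluorophenyl member, 2.43 Å.

And the bond that breaks at C1? C1-O4 at the transition state of the pentafluorophenyl member, 1.92 Å, is longer than that bond at the transition state of the difluoromethyl member, 1.75 Å.

Bond orders come in now: the bond orders are of Wiberg's kind, in the IAO basis, at B3LYP-D3(BJ)/def2-SVP. How far have the two bonds come in each member? The mean share of their change in bond order that the two forming and breaking bonds have made at the transition state of the pentafluorophenyl member, 48%, and that at the transition state of the difluoromethyl member, 49%, are about the same. The transition state is central in both members.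

How evenly do the two bonds change? The synchronicity at the transition state of the pentafluorophenyl member, 0.88, is larger than that at the transition state of the difluoromethyl member, 0.79. At the transition state of the difluoromethyl member, C1-O4 is less advanced than C6-S3.

Where does each member end? The reaction energy in electronic energy between the minima at the two ends of the path at ωB97M-V/def2-TZVP//B3LYP-D3(BJ)/def2-SVP in the gas phase for the difluoromethyl member, -4.9 kcal/mol, is lower than that for the pentafluorophenyl member, 0.5 kcal/mol.

Does the barrier go along with the C1-O4 distance at the transition state?

In this pair the lower barrier in electronic energy above the minimum at the reactant end of the path at ωB97M-V/def2-TZVP//B3LYP-D3(BJ)/def2-SVP in the gas phase goes with the shorter C1-O4 distance at the transition state.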